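What changes in the bonds of this molecule from the left side of the step to the right, and between which atoms?

Start with the groups drawn on and next to the reacting atoms: `FC(F)(F)c1cccc(-c2cn[c:7]([N:2]=[N+:1]=[N-:3])[n:6]c2)c1>>FC(F)(F)c1cccc(-c2cn[c:7]3[n:2][n:1][n:3][n:6]3c2)c1`.

The step drawn here, read from left to right, is an azide-tetrazole ring closure.

The left side is a pyrimidine ring with two substituents. C7 is the ring carbon flanked by both ring nitrogens, and it carries the azide group through N2. N6, one of those two ring nitrogens, stands directly next to C7 and bears no substituent. The azide group is an open chain of three nitrogens, N2, N1 and N3, drawn with double bonds along it; N1 holds a formal positive charge and the end atom N3 a formal negative charge. The ring carbon para to C7 carries a phenyl ring, and this phenyl ring has a trifluoromethyl group meta to the bond that joins it to the pyrimidine.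

The right side is a fused system with no formal charges on any atom. A five-membered ring of one carbon and four nitrogens is fused to the six-membered pyrimidine ring. Its atoms run C7, N2, N1, N3 and N6, and the two rings share C7 and N6. The new bond is N6-N3, which joins the end atom of the former azide chain to the ring nitrogen. On this side N6 is bonded to three atoms. C7-N2 gains double-bond character. The drawing shows no bond lost between any two atoms.

Only the level of the energy changes: the geometries are those of B3LYP-D3(BJ)/def2-SVP; the energies are electronic, in the gas phase; reaction energies are differences between the reactant and the product, each at its lowest located minimum. From B3LYP-D3(BJ)/def2-SVP to ωB97M-V/def2-TZVP this step's reaction energy goes from 6.8 kcal/mol to 1.5 kcal/mol, a shift of -5.3 kcal/mol. For this class (401 counted steps), the shift has a median of -5.7 kcal/mol, eight of ten from -6.2 kcal/mol to -5.1 kcal/mol; this step, one of those counted, lies inside that span. On a further step of the class, take 5.7 kcal/mol off the value at B3LYP-D3(BJ)/def2-SVP, and the result estimates its reaction energy at ωB97M-V/def2-TZVP, give or take 0.6 kcal/mol, that span's farthest reach from its median; the margin tells how well the one level can stand in for the other in this class, not how accurate either is. Worked on this step, 6.8 kcal/mol less 5.7 kcal/mol makes 1.1 kcal/mol, against 1.5 kcal/mol at ωB97M-V/def2-TZVP, 0.4 kcal/mol away, inside the margin.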